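`[H]/[N:8]=[N:12]/[C-:4]=[N+](/C)N.O=[C:14]=[NH:5]>>CN(N)[c:4]1[nH:5][c:14](=O)[nH:8][n:12]1` is the first reaction; `C[C-:1]=[N+:3]=[CH:13][N:2]=[C:6](N)N>>C[C:1]1=[N:3][CH:13]=[N:2][C:6]1(N)N` is the second reaction. Which has the higher barrier, the union of a charged chain with a separate three-atom molecule into one ring or the closure of a single charged chain onto itself, and is the order the same in electronic energy and in free energy?

Two molecules enter the first reaction. One of them, `[H]/[N:8]=[N:12]/[C-:4]=[N+](/C)N`, is an open chain of four heavy atoms with two substituents at one end. N8 stands at the other end, bears a hydrogen and is drawn with a double bond to N12. N12 is joined by a single bond to C4, a carbon with two neighbours and a formal negative charge. C4 is drawn with a double bond to a nitrogen that carries the formal positive charge, a methyl group and an amino group. The other molecule, `O=[C:14]=[NH:5]`, has three heavy atoms in a row: an oxygen, the carbon C14 and the nitrogen N5, with a double bond on each side of C14 and one hydrogen on N5. Two bonds form. N5-C4 forms between the nitrogen of the three-atom molecule and the charged carbon of the chain, and N8-C14 forms between the hydrogen-bearing chain end and the central carbon of the three-atom molecule. Within the partners, N5-C14 drops to a single bond, N8-N12 drops to a single bond, C4-N12 rises to a double bond, and the bond from C4 to the nitrogen with the methyl and the amino group drops to a single bond. The product `CN(N)[c:4]1[nH:5][c:14](=O)[nH:8][n:12]1` holds C4, N5, C14, N8 and N12 in one ring. That ring has five members, three of them nitrogen and two carbon. C14 keeps its double bond to oxygen, N5 and N8 each keep their hydrogen, and C4 carries outside the ring the nitrogen with the methyl and the amino group, now without a formal charge. Nothing is split off: every atom of the two molecules is found in the one product.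

One molecule enters the second reaction, `C[C-:1]=[N+:3]=[CH:13][N:2]=[C:6](N)N`. It too is an open chain. C1 bears a methyl group and a formal negative charge and is drawn with a double bond to N3. N3 carries the formal positive charge and has a second double bond, to C13. C13 bears one hydrogen and is joined by a single bond to N2. N2 is drawn with a double bond to C6, and C6 bears two amino groups. One bond forms. C6-C1 forms between the two ends of the chain, the charged carbon and the carbon with the two amino groups. Along the chain the drawn double bonds shift: C6-N2 drops to a single bond, C13-N2 rises to a double bond, and C13-N3 drops to a single bond. The product `C[C:1]1=[N:3][CH:13]=[N:2][C:6]1(N)N` holds C1, N3, C13, N2 and C6 in one ring. The ring has five members, three carbon and two nitrogen. C6 now has four single bonds, two into the ring and two to the amino groups; C1 keeps its methyl group and its double bond to N3; both formal charges are gone.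

Read side by side, the drawings share several features. Each starting chain has a carbon with a formal negative charge next to a nitrogen with a formal positive charge, each product is a five-membered ring without formal charges, and in each the charged carbon takes up a new bond. The drawings also part in many places. The ring of the first reaction is assembled from two fragments by two new bonds, both between a carbon and a nitrogen; the ring of the second reaction is closed by one new bond between two carbons. The first product contains a carbonyl group and two ring nitrogens that bear hydrogen; the second contains neither, and has instead a ring carbon with two amino groups. A nitrogen-nitrogen bond is present in the first reaction's ring and absent from the second's. On the count of molecules and on the hydrogens, two molecules go into the first reaction, one into the second reaction; in neither is a hydrogen among the atoms whose bonds form or break.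

The first reaction's barriers are counted from the separated molecules, the second's from the minimum at the reactant end of the path; all stand at ωB97M-V/def2-TZVP on geometries from B3LYP-D3(BJ)/def2-SVP in the gas phase. Temperature 298.15 K; zero-point and thermal terms from a frequency calculation at B3LYP-D3(BJ)/def2-SVP. From electronic energy to free energy, the first reaction's barrier in kcal/mol reads 7.6 (electronic energy), 10.4 (zero-point energy added), 9.0 (enthalpy), 22.7 (free energy, harmonic, 1 atm), 21.0 (free energy, low modes after Grimme, 1 M). For the second reaction, in kcal/mol: 15.2 in electronic energy, 14.9 with zero-point energy, 14.3 as an enthalpy, 16.1 as a free energy (harmonic, 1 atm), 15.8 as a free energy (low modes after Grimme, 1 M). Moving the standard state from 1 atm to 1 M lowers the free-energy barrier by 1.9 kcal/mol at 298.15 K (RT ln 24.46) where two molecules become one saddle point, as in the first reaction, and leaves it as it is where one species goes in, as in the second reaction. What is left of the last step once the standard state is set aside, about +0.3 in the first reaction and about -0.3 kcal/mol in the second, is the low modes' treatment after Grimme.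

For the chain and the three-atom molecule that meet, +13.7 kcal/mol is the first reaction's step from enthalpy to free energy (harmonic, 1 atm); the 2,807 reactions from two molecules have a median of +12.4, with the first tenth at +10.6 and the last at +13.9 kcal/mol: it lies between the two tenths. Where the single chain closes on itself, +1.8 kcal/mol is the second reaction's step from enthalpy to free energy (harmonic, 1 atm); the 9,126 reactions from one molecule have a median of +0.4, with the first tenth at -0.7 and the last at +1.7 kcal/mol: it lies above the last. In the calculation, going from enthalpy to free energy (harmonic, 1 atm) moves the first reaction's barrier by +13.7 and the second reaction's by +1.8 kcal/mol: the first reaction's step is the higher by 11.9 kcal/mol. The first reaction: translation +10.8, rotation +4.8, vibrations -1.9 kcal/mol: together the step of +13.7 kcal/mol from enthalpy to free energy (harmonic, 1 atm). The second reaction's step from enthalpy to free energy (harmonic, 1 atm), +1.8 kcal/mol, by its parts: 0.0 from translation, +0.1 from rotation, +1.7 kcal/mol from vibrations. With two molecules that are one structure at the saddle point set beside one molecule that is still one structure at its saddle point, translation and rotation, the motion of whole molecules, move the first reaction's barrier by +15.6 and the second reaction's by +0.1 kcal/mol: in the first reaction the vibrations give back a part of what the lost motion costs. As in 100 of 100 pairs of this kind, the reaction from two molecules has the higher step from enthalpy to free energy. At the saddle point the two partners are one structure: what were free motions of two whole molecules are vibrations of one; that costs entropy, and so free energy at 298.15 K. Between the union of the two molecules and the closure of the single chain, the second reaction's barrier is the higher by 7.6 kcal/mol in electronic energy and the lower by 5.2 kcal/mol in free energy (low modes after Grimme, 1 M): the two have changed places.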